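`Cn1cc[n:2]c1.CC[C@H:3](C)[Cl:7]`

Two bonds are at stake, N2-C3 and C3-Cl7, in the step `Cn1cc[n:2]c1.CC[C@H:3](C)[Cl:7]>>CC[C@@H:3](C)[n+:2]1ccn(C)c1.[Cl-:7]`. On the left, N2 is the ring nitrogen that carries no methyl group, and C3 bears a methyl group, an ethyl group, a hydrogen and Cl7. On the right, N2-C3 is a new bond, C3-Cl7 is lost, N2 carries a formal positive charge and Cl7 stands alone as chloride. Two neutral molecules go in, and two ions come out.

The step drawn here, read from left to right, is a Menshutkin-type alkylation of an azine or azole at nitrogen by an alkyl halide.

One saddle point stands between these two sides, and its height can be quoted in several ways. How high is it? Which kind of energy is being quoted, and from which starting point is the count made? Does each new kind of energy leave the figure where it stood?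

For the height of this saddle point, what follows is electronic energy at ωB97M-V/def2-TZVP on geometries from B3LYP-D3(BJ)/ma-def2-SVP (with p functions on hydrogen) in a conductor-like polarizable continuum model of acetonitrile, with each barrier counted from the separated molecules, wherever nothing else is named; the geometries were optimised in that medium too. The calculation finds a 20.3 kcal/mol barrier at ωB97M-V/def2-TZVP//B3LYP-D3(BJ)/ma-def2-SVP (with p functions on hydrogen) in a conductor-like polarizable continuum model of acetonitrile, in electronic energy, above the separated molecules.

The road from bare electronic energy now runs through the kinds of energy in turn. Zero-point energy is the vibrational energy that a molecule keeps even in its lowest vibrational state. That term brings a 19.9 kcal/mol barrier at ωB97M-V/def2-TZVP//B3LYP-D3(BJ)/ma-def2-SVP (with p functions on hydrogen) in a conductor-like polarizable continuum model of acetonitrile, in electronic energy with zero-point energy, above the separated molecules. Enthalpy is the next kind, and the saddle point carries a 20.5 kcal/mol barrier at ωB97M-V/def2-TZVP//B3LYP-D3(BJ)/ma-def2-SVP (with p functions on hydrogen) in a conductor-like polarizable continuum model of acetonitrile, in enthalpy, above the separated molecules. Free energy comes next, with a 28.9 kcal/mol barrier at ωB97M-V/def2-TZVP//B3LYP-D3(BJ)/ma-def2-SVP (with p functions on hydrogen) in a conductor-like polarizable continuum model of acetonitrile, in free energy (harmonic, 1 atm), above the separated molecules. The treatment of low modes is the following setting, and it brings a 31.1 kcal/mol barrier at ωB97M-V/def2-TZVP//B3LYP-D3(BJ)/ma-def2-SVP (with p functions on hydrogen) in a conductor-like polarizable continuum model of acetonitrile, in free energy (low modes after Grimme, 1 atm), above the separated molecules.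

One setting remains, the standard state. Its change gives a 27.0 kcal/mol barrier at ωB97M-V/def2-TZVP//B3LYP-D3(BJ)/ma-def2-SVP (with p functions on hydrogen) in a conductor-like polarizable continuum model of acetonitrile, in free energy (harmonic, 1 M), above the separated molecules. Alongside it stands a 29.2 kcal/mol barrier at ωB97M-V/def2-TZVP//B3LYP-D3(BJ)/ma-def2-SVP (with p functions on hydrogen) in a conductor-like polarizable continuum model of acetonitrile, in free energy (low modes after Grimme, 1 M), above the separated molecules.

All these figures share one zero. The two partners also form a complex at the reactant end of the path, and that minimum is a starting point of its own. What is the height from there? The calculation arrives at a 24.3 kcal/mol barrier at ωB97M-V/def2-TZVP//B3LYP-D3(BJ)/ma-def2-SVP (with p functions on hydrogen) in a conductor-like polarizable continuum model of acetonitrile, in electronic energy, above the complex of the two partners. The corresponding entry for free energy is a 22.7 kcal/mol barrier at ωB97M-V/def2-TZVP//B3LYP-D3(BJ)/ma-def2-SVP (with p functions on hydrogen) in a conductor-like polarizable continuum model of acetonitrile, in free energy (low modes after Grimme, 1 M), above the complex of the two partners.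

How far apart do the two zeros lie? Counted from the complex of the two partners the barrier in electronic energy at B3LYP-D3(BJ)/ma-def2-SVP (with p functions on hydrogen) in a conductor-like polarizable continuum model of acetonitrile is 4.9 kcal/mol higher than counted from the separated molecules. One caution: in a basis of this size each partner borrows the other's basis functions once the two are close, which lowers the complex and the transition state by a few kcal/mol against the separated molecules (basis-set superposition).

Where does the step lead? The path shows a -26.6 kcal/mol reaction energy at B3LYP-D3(BJ)/ma-def2-SVP (with p functions on hydrogen) in a conductor-like polarizable continuum model of acetonitrile, in electronic energy, between the minima at the two ends of the path. The path also shows a -19.2 kcal/mol reaction energy at ωB97M-V/def2-TZVP//B3LYP-D3(BJ)/ma-def2-SVP (with p functions on hydrogen) in a conductor-like polarizable continuum model of acetonitrile, in electronic energy, between the minima at the two ends of the path.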